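`O=[C:4]=[CH:9]F.CC(C)(C)[CH:3]=[O:6]`

Fluorine sits on C9 of the ketene, next to the carbonyl carbon C4, and a tert-butyl group sits on C3 of the aldehyde, next to the carbonyl oxygen O6: `O=[C:4]=[CH:9]F.CC(C)(C)[CH:3]=[O:6]>>CC(C)(C)[C@@H:3]1[C@H:9](F)[C:4](=O)[O:6]1`. As drawn, from left to right, this step is a [2+2] cycloaddition of a ketene with a carbonyl compound to a beta-lactone. On the left stand two separate molecules. In the ketene `O=[C:4]=[CH:9]F`, C4 is doubly bonded to its oxygen and also to C9, and C9 carries one hydrogen besides the fluorine. In the aldehyde `CC(C)(C)[CH:3]=[O:6]`, C3 is doubly bonded to O6 and carries one hydrogen besides the tert-butyl group. On the right stands one molecule, the beta-lactone `CC(C)(C)[C@H:3]1[O:6][C:4](=O)[C@H:9]1F`, with a four-membered ring. Two bonds form. C9-C3 is a new bond between the fluorine-bearing carbon of the ketene and the carbonyl carbon of the aldehyde. C4-O6 is a new bond between the central carbon of the ketene and the aldehyde oxygen. C9-C4 drops to a single bond, and C3-O6 drops to a single bond. No bond is lost outright. C4 is now the carbonyl carbon of the lactone, and O6 is the ring oxygen. C3 and C9 are both stereocentres in the product, each with a configuration given in the drawing. One set of geometries, optimised at B3LYP-D3(BJ)/def2-SVP, serves both levels; the energies are electronic, in the gas phase; each reaction energy is taken between the separate, relaxed molecules of the two sides. This step's reaction energy is -43.7 kcal/mol at M06-2X/def2-TZVP and -44.9 kcal/mol at ωB97M-V/def2-TZVP; the shift is -1.2 kcal/mol. Over 383 counted steps of this class, the same change of level shifts the reaction energy by -1.7 kcal/mol in the median, by -2.2 kcal/mol to -1.2 kcal/mol in eight of ten; this step, one of those counted, lies at the upper end of that span. With a further step of this class in hand, the class's rule gives that step's reaction energy at ωB97M-V/def2-TZVP as the one at M06-2X/def2-TZVP less 1.7 kcal/mol, allowing 0.5 kcal/mol, as far as that span reaches from the median; the margin is on the shift between the two levels alone, not on how accurate either level is. Worked on this step, -43.7 kcal/mol less 1.7 kcal/mol makes -45.4 kcal/mol, where ωB97M-V/def2-TZVP gives -44.9 kcal/mol, 0.5 kcal/mol away, inside the margin.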